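Which bonds have to be made, and which have to change, between the labelled atoms of `Fc1ccc([C:8]#[N+:6][O-:3])cc1.COC(=O)[C:2]#[C:9]C(F)(F)F>>COC(=O)[c:2]1[c:8](-c2ccc(F)cc2)[n:6][o:3][c:9]1C(F)(F)F`? Read the two sides against each other and you can answer that yourself. Two bonds form: C8-C2 and O3-C9. Does any bond break outright? As drawn, none does: every atom on the left is still there on the right, and the two molecules end up as one.

As drawn, from left to right, this step is a 1,3-dipolar cycloaddition of a nitrile oxide to an alkyne.

Now take the molecules one at a time. The nitrile oxide `[O-:3][N+:6]#[C:8]c1ccc(F)cc1` offers a chain of three reacting atoms: C8, N6 and O3. You see a triple bond between C8 and N6, a formal plus charge on N6 and a formal minus charge on O3. What does C8 carry? It carries a benzene ring, with a fluorine atom at the position para to C8.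

The alkyne `COC(=O)[C:2]#[C:9]C(F)(F)F` offers two carbons, C2 and C9, joined by a triple bond. What sits on them? C2 carries a methyl ester group, attached through its carbonyl carbon, and C9 carries a trifluoromethyl group. So neither alkyne carbon bears a hydrogen.

Next, match the ends. C8, the carbon with the aryl ring, bonds to C2, the carbon with the ester group. O3 bonds to C9, the carbon with the trifluoromethyl group.

What do you get? The product `COC(=O)[c:2]1[c:8](-c2ccc(F)cc2)[n:6][o:3][c:9]1C(F)(F)F` has a ring of five atoms, which you can walk in the order C2, C8, N6, O3, C9 and back to C2. C8-N6 and C2-C9, each drawn triple on the left, are now bonds of that ring. The formal charges on N6 and O3 are gone from the drawing. Each group stays on its atom, so the ester group on C2 stands between the carbon with the aryl ring and the carbon with the trifluoromethyl group.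

The calculation follows one path from the saddle point down to both ends. The question for this step is how far the forming bonds C8-C2 and O3-C9 have come at that saddle point. There, the reacting atoms form a ring of five atoms: C8, N6, O3, C9 and C2.

Counted from the complex of the two partners, the energies are electronic, at B3LYP-D3(BJ)/def2-SVP in the gas phase; how far a bond has come is measured by the share made of its change in Wiberg bond order from end to end of the path.

12.7 kcal/mol up to the saddle point, -73.8 kcal/mol from end to end of the path.

The saddle point in numbers: C8-C2 2.29 Å (bond order 0.22) and O3-C9 2.13 Å (bond order 0.26).

20%: so far, on the mean, the two forming bonds have come at the saddle point; over 118 steps of the class, computed alike, the median is 18%, and the middle eight tenths run from 16% to 20%: this step lies at the upper edge of that span, within a point of its end.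

Cut in two at their median reaction energy, -76.2 kcal/mol, these steps part so: the more downhill half has its saddle points at a median of 17%, the other half at 19%: in this class the bonds have come less far at the saddle points of the more downhill steps; this step is of the less downhill half.

Its class beside two others computed alike, in the order of their median reaction energies; each gives that median and the median of how far the bonds have come at the saddle points: this step's own class, 118 steps: -76.2 kcal/mol, 18%; 209 steps of the kind a four-electron ring opening of a 2H-oxete: -27.6 kcal/mol, 48%; 152 steps of the kind a [1,5]-sigmatropic shift of a silyl group around a cyclopentadiene ring: +1.4 kcal/mol, 51%.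

Within 2 points of the median of this step's class: there lie eight of ten or more of its steps, and so much a next step of the class has to allow for; less far the more downhill that next step is.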